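I begin with what the forecaster had in front of it: the structures, the bonds that change, the level and the medium. It had no number from the calculation. The reaction as drawn is `[H]/N=[CH:8]\C.C=[C:9](C)[NH:4]N>>[H]/N=[C:8](\C)[C:9](=C)C.N[NH2:4]`. Partner A is `[H]/N=[CH:8]\C`, which bears H8 and C8, and partner B is `C=[C:9](C)[NH:4]N`, which bears N4 and C9. I read the changes off the drawing. C9-C8 forms and N4-H8 forms. C8-H8 breaks and N4-C9 breaks. So H8 passes from carbon to nitrogen, and C9 trades N4 for C8. The reacting atoms C8, H8, N4 and C9 make a ring of four atoms at the transition state.

Now the forecaster's reasoning, step by step. The forecaster reasoned that a compact four-centre exchange between neutral closed-shell molecules would be expensive. It reasoned that no pi system could spread the change over a larger ring. The forecaster expected the hydrogen to bridge carbon and nitrogen at an acute angle. It judged that the substituents would help only a little. The forecaster reasoned that two bonds breaking and two forming in a balanced way should keep the hydrogen transfer close to symmetric. It expected H8 to stand near the middle of its passage, with the bond to carbon stretched and the bond to nitrogen already shortened. The forecaster expected the carbon-carbon bond to be partly formed and the carbon-nitrogen bond to be partly broken. Overall, the transition state should lie centrally along the path.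

Now I turn to the calculation, and I fix the convention once. Unless something else is named, an energy here is an electronic energy at ωB97M-V/def2-TZVP on geometries from B3LYP-D3(BJ)/def2-SVP in the gas phase, and a barrier is counted from the separated molecules. I settle the two ends of the step. Across the whole step I note a -1.6 kcal/mol reaction energy in electronic energy between the separate, relaxed molecules of the two sides at ωB97M-V/def2-TZVP//B3LYP-D3(BJ)/def2-SVP in the gas phase. What does the climb cost each molecule? The 101.8 kcal/mol of electronic energy to distort partner A, the 20.4 kcal/mol of electronic energy to distort partner B and the electronic interaction energy of -55.7 kcal/mol between them add up to the barrier of 66.5 kcal/mol in electronic energy above the separated molecules at B3LYP-D3(BJ)/def2-SVP in the gas phase. The electronic distortion energy of partner B at B3LYP-D3(BJ)/def2-SVP in the gas phase, 20.4 kcal/mol, is smaller than that of partner A, 101.8 kcal/mol. Next I take the barrier I want to judge. The climb comes out as a barrier in electronic energy above the separated molecules at ωB97M-V/def2-TZVP//B3LYP-D3(BJ)/def2-SVP in the gas phase that comes to 71.3 kcal/mol. The blind forecast of 62.0 kcal/mol for the barrier in electronic energy above the separated molecules at ωB97M-V/def2-TZVP//B3LYP-D3(BJ)/def2-SVP in the gas phase was 9.3 kcal/mol too low.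

On to the saddle point itself, which carries a single imaginary frequency of 342i cm-1. I follow the hydrogen. It starts on carbon, with C8-H8 measuring 1.10 Å at the reactant end of the path. The optimised saddle point has C8-H8 measuring 2.13 Å at the transition state. The forecast of 1.38 Å for C8-H8 was 0.75 Å too short. I commit to that and cross to the nitrogen side. There the structure has N4-H8 measuring 1.04 Å. The forecast of 1.32 Å for N4-H8 was 0.28 Å too long.

Then the heavy atoms. The saddle point has C9-C8 measuring 2.37 Å. The other one starts at N4-C9 measuring 1.39 Å at the reactant end of the path and stands at N4-C9 measuring 1.50 Å at the transition state.

How far has each bond come? I need one convention for that. Bond orders are Wiberg bond orders in the IAO basis and charges are IAO charges, at B3LYP-D3(BJ)/def2-SVP. C8-H8 has made 93% of its change in bond order at the transition state, and N4-H8 has made 84% of its change in bond order. C9-C8 has made 23% of its change in bond order, and N4-C9 has made 23% of its change in bond order. The four forming and breaking bonds have made 56% of their change in bond order on average. Where does that put the saddle point on the path? The blind forecast that the transition state would be central holds: the saddle point is central.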